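`[F:1][C:9][F:8].CCC(C)(C)[C:6]#[CH:4]`

Two fluorine atoms, F1 and F8, sit on C9 of the carbene `[F:1][C:9][F:8]`. In the alkyne `CCC(C)(C)[C:6]#[CH:4]`, the reacting atoms are C4 and C6. C4 is the terminal carbon and carries one hydrogen. C6 carries a quaternary carbon, and that carbon bears two methyl groups and an ethyl group. The product side holds one molecule, `CCC(C)(C)[C:6]1=[CH:4][C@:9]1([F:1])[F:8]`.

The step drawn here, read from left to right, is an addition of a singlet carbene to an alkyne (a cyclopropene forms).

Which bonds are new on the product side? C9-C4 forms, and C9-C6 forms. Both new bonds share C9, the carbene carbon, and each reaches one of the two alkyne carbons.

Which bonds are gone? No pair of atoms bonded on the reactant side is parted in the product. C4-C6 is drawn as a triple bond in the alkyne and as a double bond in the product, so one of its three bonds is gone.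

What does the product hold? It holds a three-membered ring. Both fluorine atoms stand on the saturated ring carbon, and the hydrogen and the quaternary carbon stand on the two ends of the double bond, one on each.

For both reaction energies the reactant side's energy is taken off the product side's: a difference between the separate, relaxed molecules of the two sides; the class is one in which two molecules become one; the geometries, the harmonic frequencies and the energies all come from one level, B3LYP-D3(BJ)/def2-SVP in the gas phase; 298.15 K, every species an ideal gas at 1 atm. This step has an electronic reaction energy of -58.4 kcal/mol; in free energy it stands at -42.8 kcal/mol: a correction of +15.6 kcal/mol. Two molecules end as one, so free motion has turned into vibration: the entropy term alone comes to +12.8 kcal/mol; zero-point energy and thermal enthalpy make up the other +2.8 kcal/mol of the correction. Over all 22,021 computed steps in which two molecules become one, whatever their class, none larger than 28 non-hydrogen atoms, around a median of +18.1 kcal/mol, four in five of the corrections lie from +16.1 kcal/mol to +19.7 kcal/mol; so a step of no known class is estimated by its electronic reaction energy plus 18.1 kcal/mol, with 2.0 kcal/mol as the margin. That margin comes from the classes counted, most of them cycloadditions, and does not hold for every class: many steps that join two molecules add only about 15 kcal/mol. Set apart as this class, 239 counted steps show a median correction of +16.0 kcal/mol, with +15.2 kcal/mol to +16.9 kcal/mol for four in five; this step lies inside that range. The finer rule puts the reaction energy in free energy of a further step of the class at its electronic reaction energy plus 16.0 kcal/mol, margin 0.9 kcal/mol (how far that range reaches from its median); such a margin covers the correction alone and says nothing of how accurate either reaction energy is. Worked on this step, the rule by the count of molecules gives -40.3 kcal/mol; computed: -42.8 kcal/mol; 2.5 kcal/mol apart, outside the count's margin of 2.0 kcal/mol. The class's rule, worked likewise: -58.4 kcal/mol plus 16.0 kcal/mol gives -42.4 kcal/mol, 0.4 kcal/mol from the computed -42.8 kcal/mol, inside the class's margin of 0.9 kcal/mol; here the class's rule comes nearer. This step's electronic reaction energy is better taken from ωB97M-V/def2-TZVP, which on the same geometries gives -51.2 kcal/mol.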